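`O[NH:4][CH3:5].C[C:6](O)=[O:9]`

Four atoms make up the ring in which the bonds change at the saddle point: N4, C5, O9 and C6. The two partners are `O[NH:4][CH3:5]` and `C[C:6](O)=[O:9]`, and the outcome is `C[C:6](O)([O:9][CH3:5])[NH:4]O`.

What has to happen among these four atoms? In the hydroxylamine partner, the methyl carbon C5 is bonded to N4. In the acid, C6 carries the carbonyl oxygen O9. N4-C6 forms, and C5-O9 forms. C5-N4 breaks. C6-O9 drops to a single bond. The nitrogen thus ends up on the former carbonyl carbon, and the methyl group ends up on the former carbonyl oxygen, all in the same step.

Where do the geometries come from? The saddle point and the minima on both sides were optimised at B3LYP-D3(BJ)/def2-SVP in the gas phase, and every other level named below is a single point on those structures.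

How are the energies counted? Throughout, energies are given in electronic energy at B3LYP-D3(BJ)/def2-SVP in the gas phase, unless something else is named, and a barrier is counted from the separated molecules.

How high is the barrier at the geometry's own level? The answer is a barrier in electronic energy above the separated molecules at B3LYP-D3(BJ)/def2-SVP in the gas phase that comes to 65.1 kcal/mol.

What comes out at the three remaining levels? The same hybrid taken bare of its correction term yields a barrier in electronic energy above the separated molecules at B3LYP/def2-SVP//B3LYP-D3(BJ)/def2-SVP in the gas phase that comes to 70.5 kcal/mol. Next stands a barrier in electronic energy above the separated molecules at M06-2X/def2-TZVP//B3LYP-D3(BJ)/def2-SVP in the gas phase that comes to 72.9 kcal/mol. The third single point leaves a barrier in electronic energy above the separated molecules at ωB97M-V/def2-TZVP//B3LYP-D3(BJ)/def2-SVP in the gas phase that comes to 71.0 kcal/mol.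

How far does each of these numbers stand from the one at the geometry's own level? In the same order of levels, set against B3LYP-D3(BJ)/def2-SVP, B3LYP/def2-SVP//B3LYP-D3(BJ)/def2-SVP raises the barrier, counted from the separated molecules, by 5.4 kcal/mol, both in electronic energy in the gas phase. Then, set against B3LYP-D3(BJ)/def2-SVP, M06-2X/def2-TZVP//B3LYP-D3(BJ)/def2-SVP raises the barrier, counted from the separated molecules, by 7.8 kcal/mol, both in electronic energy in the gas phase. Finally, set against B3LYP-D3(BJ)/def2-SVP, ωB97M-V/def2-TZVP//B3LYP-D3(BJ)/def2-SVP raises the barrier, counted from the separated molecules, by 5.9 kcal/mol, both in electronic energy in the gas phase.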